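`Fc1ccc([C:2]#[N+:3][O-:5])cc1.C[C:4](F)=[CH2:7]>>C[C@:4]1(F)[O:5][N:3]=[C:2](c2ccc(F)cc2)[CH2:7]1`

`Fc1ccc([C:2]#[N+:3][O-:5])cc1.C[C:4](C)=[CH2:7]>>C[C:4]1(C)[O:5][N:3]=[C:2](c2ccc(F)cc2)[CH2:7]1`

One class holds both reactions shown: taken from left to right as drawn, either one is a 1,3-dipolar cycloaddition of a nitrile oxide to an alkene.

Both the fluoro member and the methyl member start from the same nitrile oxide, `[O-:5][N+:3]#[C:2]c1ccc(F)cc1`, with C2, N3 and O5 in a row and a fluorophenyl ring on C2. N3 carries a formal plus charge and O5 a formal minus charge. Beside it on the left-hand side stands an alkene with a methylene end, C7, double-bonded to C4, and C4 carries one methyl group in both members. In the fluoro member the alkene is `[CH2:7]=[C:4](C)F`; in the methyl member it is `[CH2:7]=[C:4](C)C`. On the right-hand side each reaction has one molecule, with a five-membered ring of C2, N3, O5, C4 and C7. Two bonds are new there: C2-C7 and O5-C4. The triple bond C2-N3 has become a double bond, C7-C4 drops to a single bond, and the formal charges on N3 and O5 are gone. The one group changed is the second substituent on C4: a fluorine atom in the fluoro member, a methyl group in the methyl member. It sits directly on C4, an atom whose bonds change: on the left-hand side at the alkene carbon, on the right-hand side at the ring carbon bonded to O5.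

Either member's reaction energy is a difference between the separate, relaxed molecules of the two sides: right-hand side less left-hand side; a difference of 1.0 kcal/mol or less is too close to call; above that, the lower reaction energy is the more negative or less positive one; only the level changes; the reaction energies stay electronic and in the gas phase; the structures of reactants and products were optimised once, at B3LYP-D3(BJ)/def2-SVP, and both levels use them.

For the reaction energy at M06-2X/def2-TZVP the calculation returns -53.9 kcal/mol for the fluoro member and -48.6 kcal/mol for the methyl member; the two differ by 5.3 kcal/mol, with the fluoro member the lower.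

The fluoro member has a reaction energy of -58.1 kcal/mol at ωB97M-V/def2-TZVP, the methyl member one of -52.7 kcal/mol: a difference of 5.4 kcal/mol, and the fluoro member lies lower.

The methyl member's reaction energy less the fluoro member's equals the energy of an exchange on paper, in which the methyl member's reaction runs forwards and the fluoro member's backwards.

The shifts from M06-2X/def2-TZVP to ωB97M-V/def2-TZVP are -4.2 kcal/mol (the fluoro member) and -4.1 kcal/mol (the methyl member); the difference reads +5.3 kcal/mol at M06-2X/def2-TZVP and +5.4 kcal/mol at ωB97M-V/def2-TZVP and so changes by 0.1 kcal/mol.

In this class, where 865 pairs of 961 reactions are counted, by size, reaction energies shift by 4.3 kcal/mol in the median and differences change by 0.3 kcal/mol; eight in ten differences change by no more than 0.7 kcal/mol; a lower member is named at M06-2X/def2-TZVP in 595 pairs; at ωB97M-V/def2-TZVP that member stays lower in 561, gives way in none, and the call is too close in 34; this pair was itself counted.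

If the pair is a new one of this class, carry the difference at M06-2X/def2-TZVP over unchanged; eight times out of ten the difference at ωB97M-V/def2-TZVP lies within 0.7 kcal/mol of that; the lower member stays the lower in 561 of 595 pairs that can be ranked; the 0.3 kcal/mol of a difference compares with 4.3 kcal/mol for a reaction energy on its own: at least double; what is measured is the change of level, not the error of either level.

For this pair the rule is off by 0.1 kcal/mol, a miss within the 0.7 kcal/mol that covers eight pairs in ten; and the fluoro member keeps the lower reaction energy from M06-2X/def2-TZVP to ωB97M-V/def2-TZVP.

How often such an estimate holds was counted on some computed cases of the class; for further cases it may hold less often.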